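I start with what is drawn. Here is the step: `CC(=O)O[C:9](=[CH2:2])[CH2:1][N:8]=[N+:3]=[N-:4]>>CC(=O)O[C:9]([CH2:2][N:4]=[N+:3]=[N-:8])=[CH2:1]`. I take the left side. C9 carries an acetoxy group through its oxygen. C9 is double-bonded to the methylene end C2 and single-bonded to C1. C1 is a methylene carbon too, and it carries the azide through N8. The azide runs N8, N3, N4, with N3 formally positive and N4 formally negative. Now the right side. The acetoxy group still sits on C9. C9 is double-bonded to C1 there, and C2 carries the azide through N4. N3 is still the middle nitrogen and still formally positive, while N8 is now the formally negative end. The acetyl part, with its carbonyl and its methyl group, carries no labels and looks the same on both sides.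

The step drawn here, read from left to right, is a [3,3]-sigmatropic shift of an allylic azide (Winstein rearrangement). The molecules on the two sides of this step are the same, though atoms have changed places: the step is degenerate.

Now I count the bonds. N4-C2 forms. N8-C1 breaks. C1-C9 rises to a double bond. C9-C2 drops to a single bond. The chain N4, N3, N8, C1, C9, C2 runs unbroken on the left, and its two ends are the atoms that become bonded. That settles what I have to watch: four atoms, N4 and C2 on one side, N8 and C1 on the other.

I need my conventions in place before any number. The level is B3LYP-D3(BJ)/def2-SVP in the gas phase, the energies are given in electronic energy and a barrier is counted from the minimum at the reactant end of the path, unless something else is named. The bond orders are of Wiberg's kind, in the IAO basis and the charges are IAO charges.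

I watch N4-C2 and N8-C1 along the path, and once 24% of the stretch of the path in which the bonds change lies behind, the electronic energy at B3LYP-D3(BJ)/def2-SVP in the gas phase has come to 19.1 kcal/mol above the minimum at the reactant end of the path; N4-C2 measures 2.33 Å (bond order 0.15), N8-C1 measures 1.70 Å (0.74).

Where does the transition state lie? The transition state comes at 48% of the stretch of the path in which the bonds change. Is it early, central or late? Early or late is judged here by the bond orders: on average the two forming and breaking bonds have come 49% of their way at the transition state (early under 40%, late over 60%), which makes it central; the place on the way, in per cent of the stretch, is a second measure. How high does it stand? The calculation gives a barrier of 26.7 kcal/mol above the minimum at the reactant end of the path, in electronic energy at B3LYP-D3(BJ)/def2-SVP in the gas phase. Beside it stands a barrier of 28.0 kcal/mol above the minimum at the reactant end of the path, in electronic energy at ωB97M-V/def2-TZVP//B3LYP-D3(BJ)/def2-SVP in the gas phase.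

I read N4-C2 and N8-C1 again, and once 97% of the stretch of the path in which the bonds change lies behind, the electronic energy at B3LYP-D3(BJ)/def2-SVP in the gas phase has come to 9.0 kcal/mol above the minimum at the reactant end of the path; N4-C2 measures 1.53 Å (bond order 0.89), N8-C1 measures 2.66 Å (0.04). At 97% of that stretch the path is not yet at its end: the energy there lies 9.8 kcal/mol above the minimum at the product end of the path. The calculation assigns the step a -0.8 kcal/mol reaction energy between the minima at the two ends of the path, in electronic energy at B3LYP-D3(BJ)/def2-SVP in the gas phase.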